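`CO[c:4]1[n:3][cH:6][nH:7][cH:8]1`

Question: what does a methoxy group on C4 do to the barrier and to the transition state of the shift of H8 from C8 to C4?

The single change is the group on C4. In `CO[c:4]1[cH:8][nH:7][cH:6][n:3]1` this carbon bears a methoxy group, in `[cH:4]1[cH:8][nH:7][cH:6][n:3]1` a hydrogen atom, and all other atoms are alike. C4 is a reacting atom: the new bond C4-H8 forms there. Its neighbour C8 gives up the hydrogen, and C8-H8 breaks. In the labelled form the methoxy reaction is `CO[c:4]1[n:3][cH:6][nH:7][cH:8]1>>CO[C@H:4]1[N:3]=[CH:6][NH+:7]=[C-:8]1`. C4, C8 and H8 make up a ring of three atoms at the saddle point. In the drawn product C8 carries a negative formal charge and N7 a positive one.

How high is the barrier in each case, and what does the exchange of the group do to it? On the energies, unless something else is named, an energy here is an electronic energy at ωB97M-V/def2-TZVP on geometries from B3LYP-D3(BJ)/def2-SVP in the gas phase, and a barrier is counted from the minimum at the reactant end of the path. At this level, going from the hydrogen member to the methoxy member raises the barrier by 2.4 kcal/mol, from 61.7 kcal/mol to 64.1 kcal/mol.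

Now the two transition states, bond by bond. The changed group stands on C4. The bond that forms at this atom is the one to ask about at the start: how long is it in each member? The calculation gives that C4-H8 at the transition state of the hydrogen member, 1.27 Å, and that bond at the transition state of the methoxy member, 1.25 Å, are about the same. The other bond of H8 goes to the neighbouring carbon, which bears no changed group. At this level, C8-H8 at the transition state of the hydrogen member, 1.38 Å, is shorter than that bond at the transition state of the methoxy member, 1.46 Å.

How far has each bond come on its way? For this, the bond orders are of Wiberg's kind, in the IAO basis, at B3LYP-D3(BJ)/def2-SVP. For the forming bond the calculation finds that the share of its change in bond order that C4-H8 has made at the transition state of the methoxy member, 63%, is larger than that at the transition state of the hydrogen member, 56%. For the breaking bond it finds that the share of its change in bond order that C8-H8 has made at the transition state of the methoxy member, 67%, is larger than that at the transition state of the hydrogen member, 60%. Within each member the two bonds can be set against each other: at the transition state of the methoxy member, C8-H8 and C4-H8 are about equally far along, and C8-H8 and C4-H8 are about equally far along at the transition state of the hydrogen member. As for the place of the saddle point along the path, the transition state of the methoxy member is late, while the transition state of the hydrogen member is central.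

Where does the step end? By the calculation, the reaction energy in electronic energy between the minima at the two ends of the path at ωB97M-V/def2-TZVP//B3LYP-D3(BJ)/def2-SVP in the gas phase for the methoxy member, 55.3 kcal/mol, is higher than that for the hydrogen member, 48.0 kcal/mol.

What comes with the lower barrier in this pair? Take the breaking bond to begin with.

In this pair the lower barrier at ωB97M-V/def2-TZVP goes with the shorter C8-H8 distance at the transition state.

Next the forming bond and its progress.

In this pair the lower barrier goes with the smaller share of its change in bond order that C4-H8 has made at the transition state.

Now the reaction energies.

In this pair the lower barrier goes with the lower reaction energy between the minima at the two ends of the path.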